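The vinyl carbamate `C=[CH:7][O:5][C:2](=O)[NH:8]C` has its reacting atoms in a short chain. The carbonyl carbon C2 bears a double-bonded oxygen and is also bonded to the oxygen O5 and the nitrogen N8. O5 links C2 to C7, the vinyl carbon that carries the methylene end. N8 bears one hydrogen and a methyl group. The double-bonded oxygen on C2, the methyl group on N8 and the methylene end carry no bond on the list of changes.

Written with labels on the reacting atoms, the step is `C=[CH:7][O:5][C:2](=O)[NH:8]C>>C=[CH:7][NH:8]C.O=[C:2]=[O:5]`. The products are the enamine `C=[CH:7][NH:8]C` and carbon dioxide `O=[C:2]=[O:5]`. N8-C7 forms, C7-O5 breaks, C2-N8 breaks, and C2-O5 rises to a double bond. Two bonds thus break and one forms. The vinyl group passes from O5 to N8, and C2 leaves with its two oxygens. At the transition state the reacting atoms form a ring of four atoms. Each of these changes can be followed by length and by bond order, and by bond order is meant the Wiberg bond order in the IAO basis.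

From the structures one would expect a costly step. The forecaster reasoned that a four-center arrangement would be hard on the orbitals. It reasoned that the carbamate would also have to give up the delocalization at nitrogen. Both costs should enter the barrier. The forecaster reasoned that the carbonyl would blunt the nitrogen lone pair and that this lone pair would still drive the attack on C7. The forecaster judged that O5 would leave readily since the departing fragment would take on the character of carbon dioxide. The event at C7 was therefore expected to lead. The forecaster argued that C2-N8 would need to break only once carbon dioxide could form. Delocalization into the carbonyl should keep that bond strong until then, and C7-O5 should accordingly change earlier. The transition state should sit roughly midway between the two ends. The rupture of C2-N8 should then form a distinct second phase behind the saddle point, which would give a path in two recognizable stages.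

The energies come next, and the convention needs stating once: energies are given in electronic energy at B3LYP-D3(BJ)/def2-SVP in the gas phase, unless something else is named, and a barrier is counted from the minimum at the reactant end of the path. How high is the saddle point between the two ends? The calculation gives a barrier in electronic energy above the minimum at the reactant end of the path at B3LYP-D3(BJ)/def2-SVP in the gas phase that comes to 55.9 kcal/mol. Beside it stands a barrier in electronic energy above the minimum at the reactant end of the path at ωB97M-V/def2-TZVP//B3LYP-D3(BJ)/def2-SVP in the gas phase that comes to 54.8 kcal/mol. The blind forecast of 52.0 kcal/mol for the barrier in electronic energy above the minimum at the reactant end of the path at B3LYP-D3(BJ)/def2-SVP in the gas phase came out 3.9 kcal/mol too low.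

Where on the path does this saddle point lie? The transition state lies at 43% of the stretch of the path in which the bonds change. The blind forecast that the transition state would be central holds: judged by how far the bond changes have come, the transition state is central.

What is there to see in the four-membered ring beyond the saddle point? At 49% of the stretch of the path in which the bonds change the electronic energy at B3LYP-D3(BJ)/def2-SVP in the gas phase is 52.8 kcal/mol above the minimum at the reactant end of the path, with N8-C7 at 1.71 Å (bond order 0.72), C7-O5 at 1.82 Å (0.37), C2-N8 at 1.53 Å (0.77).

Do the changing bonds move in concert, or one after the other? Along the path N8-C7 and C7-O5 change together. For the two breaking bonds the midpoints are the useful marks. C7-O5 reaches half of its change at 44% of the stretch of the path in which the bonds change, and C2-N8 reaches half of its change at 64% of that stretch. On the sequence of these two, the blind forecast that C7-O5 would change before C2-N8 along the path holds: along the path C2-N8 lags behind C7-O5. The forecast that the path would run in two stages does not hold: the path has a single stage.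

How do the changing bonds stand at the close of that stretch? At 100% of the stretch of the path in which the bonds change the electronic energy at B3LYP-D3(BJ)/def2-SVP in the gas phase is 2.7 kcal/mol below the minimum at the reactant end of the path, with N8-C7 at 1.40 Å (bond order 1.10), C7-O5 at 2.60 Å (0.00), C2-N8 at 2.20 Å (0.14). At 100% of that stretch the path is not yet at its end: the energy there lies 8.3 kcal/mol above the minimum at the product end of the path. Overall the step has a reaction energy in electronic energy between the minima at the two ends of the path at B3LYP-D3(BJ)/def2-SVP in the gas phase that comes to -11.0 kcal/mol.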